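What sits on the reacting atoms, as drawn? The reaction is `C(N(c1[c:5]n(c([nH]c1=O)=O)COC(CO)CO)C(CCl)=O)[CH:1]=[CH2:3]>>c1(=O)n([c:5]2[CH2:3][CH:1]CN(C(=O)CCl)c2c(=O)[nH]1)COC(CO)CO`. C5 is a ring carbon with an unpaired electron. One neighbour is the ring nitrogen carrying the side chain with two hydroxyl groups, and the other is the ring carbon carrying the amide nitrogen. The amide nitrogen bears the chloroacetyl group and the allyl group, whose inner carbon is C1 and whose terminal methylene is C3. As drawn, the step is a six-membered ring closure by an aryl radical onto an allyl group. What has to change? One bond forms, C3-C5, and C3-C1 becomes single, with the unpaired electron on C1 in the product.

What should such a change cost? The forecaster reasoned that a weak alkene pi bond and a very high-energy radical would give way to a strong carbon-carbon sigma bond. It expected much energy to be released and an early transition state with a long forming bond. It thought the tether would add some cost to an addition that should need little energy.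

How long are the two bonds at the transition state? The optimised structure has a C3-C5 separation of 2.39 Å in the transition structure and C3-C1 at 1.34 Å in the transition state. Concerning the forming bond, the guess of 2.25 Å for C3-C5 turned out 0.14 Å too short. What do the structures on either side say? The calculation finds C3-C1 at 1.32 Å at the reactant end and C3-C1 at 1.50 Å in the path's last minimum. Beside these stands C3-C5 at 1.51 Å at the product end.

How high is the climb? For what comes next, gas-phase electronic energy is meant, measured from the minimum on the reactant side. Both energies and geometries stem from OrbMol v2, which is a neural network potential. The step faces a barrier that comes to 2.2 kcal/mol. The blind forecast of 8.0 kcal/mol for the barrier ended up 5.8 kcal/mol too high. And the energy of the product side? The ring closure comes with a reaction energy that comes to -36.0 kcal/mol between the path's two minima. The barrier comes from one initial conformer. The potential imitates ωB97M-V/def2-TZVPD.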